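A: On seeing `C[S@@:3](=[O:6])[C:4](C)(C(C#N)C#N)[CH3:7]>>C[S:3][OH:6].C[C:4](C(C#N)C#N)=[CH2:7]` the forecaster thought of C4 as a tertiary carbon with a weak bond to S3.

The step drawn here, read from left to right, is a sulfoxide syn elimination.

B: Read the structures for me. What sits on what?

A: S3 carries a methyl group and O6. C4 carries S3, a methyl group, the dicyanomethyl group and C7, which is a methyl carbon and holds H7. Two bonds break, H7-C7 and C4-S3, and one forms, H7-O6. C7-C4 rises to a double bond, and S3-O6 drops to a single bond. Out come `CSO` and `C=C(C)C(C#N)C#N`.

B: What did the forecaster make of the energy from that?

A: The forecaster reasoned that the tertiary carbon and the electron-withdrawing dicyanomethyl group would weaken C4-S3. It reasoned that they would make the transition state polar as well. That should keep the barrier down.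

B: And the geometry of the transition state?

A: The forecaster expected C4-S3 to be heavily stretched, with C4 developing carbocation character. It guessed that the hydrogen transfer would stand roughly midway.

B: How did all that bear on the position of the transition state along the path?

A: The forecaster concluded that the stretched bonds and the cost of splitting into two molecules would put the transition state past the midpoint, hence late.

B: Take the bond to sulfur, then. Where does it start, and where does it stand at the top of the path?

A: The calculation starts from C4-S3 at 1.92 Å at the reactant end of the path and comes to C4-S3 at 2.48 Å at the transition state. The forecast of 2.40 Å for C4-S3 came out 0.08 Å too short, which counts as a hit.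

B: And the hydrogen on its way across?

A: On the carbon side the optimised structures have H7-C7 at 1.10 Å at the reactant end of the path and H7-C7 at 1.33 Å at the transition state. On the oxygen side the path closes with H7-O6 at 0.98 Å at the product end of the path, coming from H7-O6 at 1.28 Å at the transition state. The forecast of 1.30 Å for H7-O6 came out 0.02 Å too long, which counts as a hit. For what comes next, bond orders are Wiberg bond orders in the IAO basis and charges are IAO charges, at B3LYP-D3(BJ)/def2-SVP.

B: How far has each bond come at that point?

A: The computed structure has an H7-O6 bond order of 0.41 at the transition state, an H7-C7 bond order of 0.48 and a C4-S3 bond order of 0.37. Beside these stands a C7-C4 bond order of 1.34. As for progress, H7-O6 has made 48% of its change in bond order, and H7-C7 has made 50% of its change in bond order. For the bond to sulfur, C4-S3 has made 54% of its change in bond order. On average the three forming and breaking bonds stand at 51% of their change in bond order. The blind forecast that the transition state would be late does not hold: this is a central transition state. Along the path H7-C7 and H7-O6 change together, and along the path the bonds change in one stage.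

B: What do sulfur and oxygen carry on the way there?

A: S3 has a charge of 1.03 e on S3 at the reactant end of the path, and then a charge of 0.63 e on S3 at the transition state. O6 has a charge of -0.86 e on O6 at the reactant end of the path, and then a charge of -0.68 e on O6 at the transition state.

B: Now the energy. What is the footing, and what does the whole step cost?

A: Unless something else is named, an energy here is an electronic energy at ωB97M-V/def2-TZVP on geometries from B3LYP-D3(BJ)/def2-SVP in the gas phase and a barrier is counted from the minimum at the reactant end of the path. The two ends of the step are set apart by a 12.4 kcal/mol reaction energy at ωB97M-V/def2-TZVP//B3LYP-D3(BJ)/def2-SVP in the gas phase, in electronic energy, between the minima at the two ends of the path.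

B: Does a continuum solvent move the barrier?

A: Going from the gas phase to the SMD (solvation model based on density) continuum model of acetonitrile at B3LYP-D3(BJ)/def2-SVP, in electronic energy, moves the barrier, counted from the reactant at its lowest located minimum, by 0.2 kcal/mol: the two values count as about the same. In the other solvent, going from the gas phase to the SMD (solvation model based on density) continuum model of toluene at B3LYP-D3(BJ)/def2-SVP, in electronic energy, moves the barrier, counted from the reactant at its lowest located minimum, by 0.2 kcal/mol: the two values count as about the same.

B: How high is the barrier across the levels?

A: The barrier in electronic energy above the minimum at the reactant end of the path in the gas phase, always with the saddle point and the minima on both sides as optimised at B3LYP-D3(BJ)/def2-SVP, comes to 20.9 kcal/mol at B3LYP-D3(BJ)/def2-SVP, 24.0 kcal/mol at B3LYP/6-31G(d), 29.0 kcal/mol at M06-2X/6-31G(d), 28.1 kcal/mol at ωB97X-D/6-311+G(d,p) and 33.2 kcal/mol at ωB97M-V/def2-TZVP. The blind forecast of 27.0 kcal/mol for the barrier in electronic energy above the minimum at the reactant end of the path at ωB97M-V/def2-TZVP//B3LYP-D3(BJ)/def2-SVP in the gas phase came out 6.2 kcal/mol too low.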